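Take the drawing in front of you: `Cl[C:3]1=[CH:1][CH2:8][S:6][CH:7]=[CH:5]1>>Cl/[C:3]([CH:1]=[CH2:8])=[CH:5]/[CH:7]=[S:6]`. The forecaster reasoned that the carbon-sulfur double bond on the right would be a weak pi bond, set against the carbon-sulfur single bond being traded for it. As drawn, from left to right, this step is a six-electron ring opening of a 2H-thiopyran, in which the bond from sulfur to the saturated ring carbon breaks, to an open-chain thiocarbonyl compound with a cis middle double bond. Trace the ring with your finger: it runs C3, C1, C8, S6, C7, C5 and back to C3, with chlorine on C3 and two hydrogens on C8. The ring has its double bonds at C1-C3 and C5-C7, and C3-C5 joins them. What has to change? S6-C8 breaks, C1-C3 and C5-C7 drop to single bonds, and S6-C7, C8-C1 and C3-C5 rise to double bonds. Read the right-hand side again and you can tick these off: a methylene end at C8, a chlorine still on C3, a sulfur doubly bonded to C7.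

What would a weak pi bond mean for the energy of the open chain? The forecaster reasoned that the open chain should lie above the cyclic reactant. It reasoned that an opening of that kind would push the transition state toward the product side. A late saddle point was expected on those grounds. And how long would the breaking bond be there? The forecaster pictured the sulfur orbitals as diffuse and the bond as already long and soft. S6-C8 should then stretch further in absolute terms than a carbon-carbon bond cleaved in the same way. How high would the pass be? The forecaster expected a barrier above that of the oxygen analogue, by a margin like the extra climb in energy of the open chain.

Now let us go to the calculation, one item at a time. Energies come next. One convention covers them: unless the sentence names something else, read every energy as electronic energy at PBE0-D3(BJ)/def2-SVP on geometries from B3LYP-D3(BJ)/def2-SVP in the gas phase and every barrier as measured from the reactant at its lowest located minimum. Where does the open chain lie? The calculation arrives at a reaction energy that comes to 17.9 kcal/mol between the reactant and the product, each at its lowest located minimum, in electronic energy at PBE0-D3(BJ)/def2-SVP//B3LYP-D3(BJ)/def2-SVP in the gas phase. Next stands the pass itself, a saddle point with a single imaginary frequency of 219i cm-1. For the climb you have a barrier of 26.6 kcal/mol above the reactant at its lowest located minimum, in electronic energy at PBE0-D3(BJ)/def2-SVP//B3LYP-D3(BJ)/def2-SVP in the gas phase. The blind forecast of 38.0 kcal/mol for the barrier in electronic energy above the reactant at its lowest located minimum at PBE0-D3(BJ)/def2-SVP//B3LYP-D3(BJ)/def2-SVP in the gas phase was 11.4 kcal/mol too high.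

Now the breaking bond, S6-C8. Follow it along the path: the optimised structures give an S6-C8 distance of 1.84 Å at the reactant end of the path and then an S6-C8 distance of 2.61 Å at the transition state. The forecast of 2.35 Å for S6-C8 was 0.26 Å too short.

What happens to the charge at its two ends? For that question you need a second convention: the charges are IAO charges and the bond orders are of Wiberg's kind, in the IAO basis, at B3LYP-D3(BJ)/def2-SVP. The path opens with S6 with a charge of 0.19 e at the reactant end of the path and C8 with a charge of -0.31 e. At the saddle point you find S6 with a charge of -0.02 e at the transition state and C8 with a charge of -0.20 e.

How far have the bonds come at that point? The breaking bond stands at a bond order of 0.30 for S6-C8. S6-C8 has made 75% of its change in bond order. Three further bonds come in with a bond order of 1.60 for S6-C7, a bond order of 1.58 for C8-C1 and a bond order of 1.44 for C3-C5. The remaining two stand at a bond order of 1.29 for C1-C3 and a bond order of 1.33 for C5-C7. Along the path the bonds change in one stage. As for where the saddle point lies along the path, the blind forecast that the transition state would be late holds: the saddle point is late.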